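`O=C(C(F)(F)F)[C@@H:7]1[CH2:1][C:8](=O)[O:2]1`

Start with the bonds. C1-C8 breaks and C7-O2 breaks, while C1-C7 rises to a double bond and O2-C8 rises to a double bond. Now draw the reactant, `O=[C:8]1[CH2:1][C@@H:7](C(=O)C(F)(F)F)[O:2]1`, and you see a four-membered ring made of three carbons and one oxygen. What does each ring atom carry? C8 holds a carbonyl oxygen, C1 is the methylene, and C7 bears the trifluoroacetyl group. Break the two bonds and the ring falls into two molecules, `O=C=O` and `C=CC(=O)C(F)(F)F`. Two bonds break, and no pair of atoms that was apart becomes bonded.

So what is open? How high does the saddle point of this step stand above the reactant? And when someone tells you "the barrier", which number do they mean? You are looking at one saddle point, and there are several kinds of energy in which to quote it. Which way does each change of kind move the number?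

Let us settle our terms: what follows is electronic energy at ωB97M-V/def2-TZVP on geometries from B3LYP-D3(BJ)/def2-SVP in the gas phase wherever nothing else is named, with each barrier counted from the reactant at its lowest located minimum. On that footing, the saddle point stands at a 45.5 kcal/mol barrier in electronic energy above the reactant at its lowest located minimum at ωB97M-V/def2-TZVP//B3LYP-D3(BJ)/def2-SVP in the gas phase.

What happens when the molecule keeps its vibrations? Take the zero-point energy next. Going from electronic energy to electronic energy with zero-point energy at B3LYP-D3(BJ)/def2-SVP in the gas phase lowers the barrier, counted from the reactant at its lowest located minimum, by 2.6 kcal/mol. With that term included, you are quoting a 42.9 kcal/mol barrier in electronic energy with zero-point energy above the reactant at its lowest located minimum at ωB97M-V/def2-TZVP//B3LYP-D3(BJ)/def2-SVP in the gas phase.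

Enthalpy is the next kind along. Here the calculation has a 43.2 kcal/mol barrier in enthalpy above the reactant at its lowest located minimum at ωB97M-V/def2-TZVP//B3LYP-D3(BJ)/def2-SVP in the gas phase.

And free energy? Keep the harmonic treatment of every mode, and the saddle point comes out at a 42.4 kcal/mol barrier in free energy (harmonic, 1 atm) above the reactant at its lowest located minimum at ωB97M-V/def2-TZVP//B3LYP-D3(BJ)/def2-SVP in the gas phase.

Does the treatment of the low modes touch this number? Change that treatment, and you have a 42.6 kcal/mol barrier in free energy (low modes after Grimme, 1 atm) above the reactant at its lowest located minimum at ωB97M-V/def2-TZVP//B3LYP-D3(BJ)/def2-SVP in the gas phase.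

One choice remains, the standard state. For a dissolved species, the standard state of a free energy is the reference concentration at which that free energy is quoted. Return to the harmonic modes, refer everything to the molar state, and you arrive at a 42.4 kcal/mol barrier in free energy (harmonic, 1 M) above the reactant at its lowest located minimum at ωB97M-V/def2-TZVP//B3LYP-D3(BJ)/def2-SVP in the gas phase. Take the molar state with the other treatment of the low modes, and the quoted value is a 42.6 kcal/mol barrier in free energy (low modes after Grimme, 1 M) above the reactant at its lowest located minimum at ωB97M-V/def2-TZVP//B3LYP-D3(BJ)/def2-SVP in the gas phase.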